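`[CH:2]#[N+:3][NH-:9].CCC[C:5]1=[CH:6]CCCC1>>CCC[C@:5]12CCCC[C@H:6]1[CH:2]=[N:3][NH:9]2`

`[CH:2]#[N+:3][NH-:9].CCOC(=O)[C:5]1=[CH:6]CCCC1>>CCOC(=O)[C@@:5]12CCCC[C@@H:6]1[CH:2]=[N:3][NH:9]2`

As drawn, from left to right, either reaction is a 1,3-dipolar cycloaddition of a nitrile imine to an alkene.

The propyl member and the ethoxycarbonyl member share the same small partner, the parent nitrile imine, and the same cyclohexene ring. In the nitrile imine, C2 carries one hydrogen and a triple bond to N3; N3 holds the formal plus charge, and N9, which also carries one hydrogen, holds the formal minus charge. In the cyclohexene, the double bond runs between C5 and C6, and C6 carries one hydrogen. Two bonds form in each reaction: C2-C6 and N9-C5. Nothing is drawn as breaking outright. The C6-C5 double bond drops to a single bond, and C2-N3, a triple bond on the left, is a double bond on the right. The one change sits on C5, directly on an alkene carbon that takes a new bond: the propyl member has a straight propyl chain there, the ethoxycarbonyl member an ethyl ester group joined through its carbonyl carbon. Each product is a fused bicycle: a new ring of five atoms, C5, C6, C2, N3 and N9, shares the C5-C6 edge with the six-membered carbon ring. C5 and C6 are stereocentres in both products, and the group stays on C5, next to the ring nitrogen N9.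

Every barrier below is an electronic energy in the gas phase; gaps of 1.0 kcal/mol or less are left uncalled; for either member a barrier is the height above the separated molecules; no structure is optimised anew for either level: the geometries are those of B3LYP-D3(BJ)/def2-SVP.

At B3LYP-D3(BJ)/def2-SVP one finds a barrier of 7.4 kcal/mol for the propyl member and of 3.0 kcal/mol for the ethoxycarbonyl member: the two lie 4.4 kcal/mol apart, and the ethoxycarbonyl member has the lower barrier.

The barriers at B3LYP-D3(BJ)/def2-TZVP are 10.1 kcal/mol for the propyl member and 6.3 kcal/mol for the ethoxycarbonyl member; the gap is 3.8 kcal/mol, and the lower barrier is the ethoxycarbonyl member's.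

The change from B3LYP-D3(BJ)/def2-SVP to B3LYP-D3(BJ)/def2-TZVP moves the propyl member's barrier by +2.7 kcal/mol and the ethoxycarbonyl member's by +3.3 kcal/mol; the ethoxycarbonyl member's barrier less the propyl member's makes a gap of -4.4 kcal/mol before the change and of -3.8 kcal/mol after, a move of 0.6 kcal/mol.

Across 51 counted pairs of 66 reactions in this class, the median size of a barrier's move is 2.6 kcal/mol, that of a gap's move 0.2 kcal/mol; 0.4 kcal/mol or less is the move of eight gaps in ten; of the 34 pairs with a called gap at B3LYP-D3(BJ)/def2-SVP the order is the same at B3LYP-D3(BJ)/def2-TZVP for 31, the other way round for none and too close to call for 3; this pair is one of those counted.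

As for a further pair of this class, take the gap at B3LYP-D3(BJ)/def2-SVP as the estimate of the gap at B3LYP-D3(BJ)/def2-TZVP, usually to within 0.4 kcal/mol; against a gap's 0.2 kcal/mol, a barrier's own median move is 2.6 kcal/mol: twice as much or more; what is counted is what the change of level does to a pair's gap, not the error of either level.

With 0.6 kcal/mol, the move of this pair's gap lies beyond the allowance of 0.4 kcal/mol; the pair's order holds: the ethoxycarbonyl member has the lower barrier at B3LYP-D3(BJ)/def2-SVP and at B3LYP-D3(BJ)/def2-TZVP.

How often such an estimate holds was counted on some computed cases of the class; for further cases it may hold less often.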